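Which bonds have to be made? I read them off the reaction as drawn: `C/[N:3]=[N+:9](\C)[N-:5]C(=O)C(F)(F)F.C/[CH:8]=[CH:6]/CC#N>>C[N:3]1[N:9](C)[N:5](C(=O)C(F)(F)F)[C@@H:8](C)[C@@H:6]1CC#N`. N3-C6 forms. N5-C8 forms. N3-N9 drops to a single bond, and C6-C8 drops to a single bond. The product is a five-membered ring of N3, N9, N5, C8 and C6. N3 and N9 each carry a methyl group, N5 carries the trifluoroacetyl group, C8 carries a methyl group and C6 carries the cyanomethyl group. The step drawn here, read from left to right, is a 1,3-dipolar cycloaddition of an azimine to an alkene.

Now I pin down the structures. The saddle point, exo in shape, and the minima on both sides were optimised at B3LYP-D3(BJ)/def2-SVP. I have three questions. How high is the barrier? What does the reaction energy come to? How far do those two numbers differ from level to level?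

I need a convention in place before any number. Energies are given in electronic energy at B3LYP-D3(BJ)/def2-SVP in the gas phase, unless something else is named, and a barrier is counted from the separated molecules. I begin where the structures were optimised. The step has a 7.0 kcal/mol barrier in electronic energy above the separated molecules at B3LYP-D3(BJ)/def2-SVP in the gas phase. Beside that barrier stands a reaction energy in electronic energy between the separate, relaxed molecules of the two sides at B3LYP-D3(BJ)/def2-SVP in the gas phase that comes to -45.8 kcal/mol.

I keep those structures and turn to single points. What does B3LYP/def2-SVP give? The calculation finds an 18.5 kcal/mol barrier in electronic energy above the separated molecules at B3LYP/def2-SVP//B3LYP-D3(BJ)/def2-SVP in the gas phase. For the whole step I get a reaction energy in electronic energy between the separate, relaxed molecules of the two sides at B3LYP/def2-SVP//B3LYP-D3(BJ)/def2-SVP in the gas phase that comes to -34.9 kcal/mol. In electronic energy in the gas phase, the change from B3LYP-D3(BJ)/def2-SVP to B3LYP/def2-SVP//B3LYP-D3(BJ)/def2-SVP raises the barrier, counted from the separated molecules, by 11.5 kcal/mol.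

Then I swap the basis set and take B3LYP/6-31G(d). Here the step has an 18.7 kcal/mol barrier in electronic energy above the separated molecules at B3LYP/6-31G(d)//B3LYP-D3(BJ)/def2-SVP in the gas phase. The two sides of the reaction are separated by a reaction energy in electronic energy between the separate, relaxed molecules of the two sides at B3LYP/6-31G(d)//B3LYP-D3(BJ)/def2-SVP in the gas phase that comes to -33.4 kcal/mol. In electronic energy in the gas phase, the change from B3LYP-D3(BJ)/def2-SVP to B3LYP/6-31G(d)//B3LYP-D3(BJ)/def2-SVP raises the barrier, counted from the separated molecules, by 11.7 kcal/mol.

Now I move to another functional with another basis set, M06-2X/6-311+G(d,p). What stands there for the saddle point? I read a 13.3 kcal/mol barrier in electronic energy above the separated molecules at M06-2X/6-311+G(d,p)//B3LYP-D3(BJ)/def2-SVP in the gas phase. For the product side I read a reaction energy in electronic energy between the separate, relaxed molecules of the two sides at M06-2X/6-311+G(d,p)//B3LYP-D3(BJ)/def2-SVP in the gas phase that comes to -47.4 kcal/mol. In electronic energy in the gas phase, the change from B3LYP-D3(BJ)/def2-SVP to M06-2X/6-311+G(d,p)//B3LYP-D3(BJ)/def2-SVP raises the barrier, counted from the separated molecules, by 6.3 kcal/mol.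

One level remains, ωB97M-V/def2-TZVP. The saddle point now comes with a 16.5 kcal/mol barrier in electronic energy above the separated molecules at ωB97M-V/def2-TZVP//B3LYP-D3(BJ)/def2-SVP in the gas phase. The step as a whole comes with a reaction energy in electronic energy between the separate, relaxed molecules of the two sides at ωB97M-V/def2-TZVP//B3LYP-D3(BJ)/def2-SVP in the gas phase that comes to -45.8 kcal/mol. In electronic energy in the gas phase, the change from B3LYP-D3(BJ)/def2-SVP to ωB97M-V/def2-TZVP//B3LYP-D3(BJ)/def2-SVP raises the barrier, counted from the separated molecules, by 9.5 kcal/mol.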